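Look at the two structures with me, `[H]/N=C\[NH:4][O:6][CH2:2]O` going to `[H]/N=C\[N@@H+:4]([O-:6])[CH2:2]O`, and start where the forecaster started. The forecaster pictured a shift of the carbon C2 from one neighbour to the next. In the drawn reactant C2 sits on O6, and O6 is bonded to N4. In the drawn product C2 sits on N4, and O6 is still bonded to N4 but now carries a formal negative charge beside a formally positive nitrogen. So C2-N4 forms and C2-O6 breaks, and nothing else on the skeleton is redrawn.

What would the saddle point look like? The forecaster pictured C2 bridging N4 and O6 in a three-membered arrangement. It reasoned that the old bond to oxygen would be stretched beyond a normal single bond while the new bond to nitrogen would still be long.

How high would the climb be? The forecaster reasoned that a neutral molecule would be turned into a charge-separated one with nothing around it to steady the charges. The product should therefore lie above the reactant, it thought. The forecaster judged that the nucleophilic nitrogen and the hydroxyl group on C2 could help somewhat, but it thought that they could not make up for the cost of the bridging geometry and of the carbon-oxygen bond given up. A high barrier was expected on that reasoning.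

And where on the path would the saddle point sit? The forecaster argued that the transition state should look like the product since the product was expected to be the high end. It should be late, in the forecaster's view.

Now to the optimised geometries, bond by bond. Take the new bond to nitrogen: the saddle point has C2-N4 measuring 2.00 Å at the transition state, on the way to C2-N4 measuring 1.54 Å at the product end of the path. On that distance, the blind forecast of 1.95 Å for C2-N4 at the transition state was 0.05 Å too short, which counts as a hit. The bond to oxygen starts as C2-O6 measuring 1.41 Å at the reactant end of the path, and the saddle point shows C2-O6 measuring 2.03 Å at the transition state. The forecast of 1.90 Å for C2-O6 was 0.13 Å too short, which counts as a hit.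

You need a convention before any energy is named: the level is ωB97M-V/def2-TZVP//B3LYP-D3(BJ)/def2-SVP in the gas phase and the energies are given in electronic energy, unless something else is named; a barrier is counted from the minimum at the reactant end of the path. How high is the climb, then? The calculation finds a barrier in electronic energy above the minimum at the reactant end of the path at ωB97M-V/def2-TZVP//B3LYP-D3(BJ)/def2-SVP in the gas phase that comes to 68.7 kcal/mol. For this height, the blind forecast of 45.0 kcal/mol for the barrier in electronic energy above the minimum at the reactant end of the path at ωB97M-V/def2-TZVP//B3LYP-D3(BJ)/def2-SVP in the gas phase was 23.7 kcal/mol too low. The far end of the path is reached with a reaction energy in electronic energy between the minima at the two ends of the path at ωB97M-V/def2-TZVP//B3LYP-D3(BJ)/def2-SVP in the gas phase that comes to 19.5 kcal/mol.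

How far have the bonds come at the top? One more convention: charges are IAO charges and bond orders are Wiberg bond orders in the IAO basis, at B3LYP-D3(BJ)/def2-SVP. Counted that way, C2-N4 has made 37% of its change in bond order at the transition state, and C2-O6 has made 76% of its change in bond order. The two forming and breaking bonds have made 56% of their change in bond order on average. As to the place of the saddle point on the path, the blind forecast that the transition state would be late does not hold: the transition state is central.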